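Bonds to make and break in `O=[C:9]([CH:5]=[N+:4]=[N-:1])[CH2:6]Cc1ccccc1>>[N:1]#[N:4].O=[C:9]=[CH:5][CH2:6]Cc1ccccc1`: C6-C5 forms, while C6-C9 and C5-N4 break, all in the same step. Two further bonds change order: C9-C5 rises to a double bond and N4-N1 rises to a triple bond.

Now the molecules themselves. The starting material, `[N-:1]=[N+:4]=[CH:5][C:9](=O)[CH2:6]Cc1ccccc1`, is an open chain with a phenyl ring at one end and a diazo group at the other. Its carbonyl carbon is C9, which carries the oxygen and has two carbon neighbours, C5 and C6. C5 is the diazo carbon and bears one hydrogen. It is attached to N4, which has the formal positive charge, and N4 is attached to the terminal N1, which has the formal negative charge. C6 is a methylene carbon. Its other neighbour is a second methylene carbon, and that one carries the phenyl ring. So the substituent on the carbonyl carbon is a two-carbon chain ending in the ring, with C6 as the reacting atom of that chain. The second methylene and the ring have no bond on the list of changes.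

Two molecules come out. One is `[N:1]#[N:4]`, made of N1 and N4 alone, uncharged. The other is the ketene `O=[C:9]=[CH:5][CH2:6]Cc1ccccc1`, a neutral molecule with a linear-drawn run of oxygen, C9 and C5. In the ketene, C9 has just two neighbours, the oxygen and C5. C5 is the end of the ketene unit that bears substituents: its hydrogen and the whole two-carbon chain with the phenyl ring, attached through C6. The oxygen stays on C9 throughout, and the hydrogen stays on C5.

As drawn, this reaction is a Wolff rearrangement; a card of that class is counted over 56 such reactions that we have computed ourselves, each with a path that joins its two ends; all of them start from a diazoketone whose carbonyl carbon is bound to a CH2 group; the same holds of this reaction, which is not one of them. The level is ωB97M-V/def2-TZVP//B3LYP-D3(BJ)/def2-SVP in the gas phase, the energies are electronic, and a barrier counts from the minimum at the reactant end of the path. From 33.0 kcal/mol to 36.1 kcal/mol run the middle eight tenths of the card's barriers; their median, 34.0 kcal/mol, is what the card estimates for this reaction. How far such an estimate carries, the members show: left out in turn and given the median of the others, they are missed by 1.0 kcal/mol on the mean; for 88% of them the estimate lies within two kcal/mol. Computed for this reaction itself, the barrier is 35.2 kcal/mol. This barrier lies inside the span in which eight of ten of the card's barriers lie. The estimate came out 1.2 kcal/mol too low, a miss about as large as the card's mean error of 1.0 kcal/mol. At the saddle point, for C6-C5 eight of ten of the card's reactions have 2.20 Å to 2.24 Å; their median, the estimate, is 2.22 Å, and the calculation gives 2.22 Å, 0.00 Å from it; for C6-C9 eight of ten of the card's reactions have 1.59 Å to 1.64 Å; their median, the estimate, is 1.60 Å, and the calculation gives 1.60 Å, 0.00 Å from it; for C5-N4 eight of ten of the card's reactions have 2.11 Å to 2.23 Å; their median, the estimate, is 2.19 Å, and the calculation gives 2.13 Å, 0.06 Å from it. The saddle point is early, judged by how far the bond changes have come.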